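`c1(C2=NN(C(C)=O)[C@@H](c3cc(Br)cc([c:9]3[O-:5])Br)C2)ccc(Br)cc1.[CH3:7][Br:4]`

Two bonds are at stake here, O5-C7 and C7-Br4. Look at the step as drawn: `c1(C2=NN(C(C)=O)[C@@H](c3cc(Br)cc([c:9]3[O-:5])Br)C2)ccc(Br)cc1.[CH3:7][Br:4]>>[O:5]([c:9]1c(cc(Br)cc1Br)[C@@H]1N(C(=O)C)N=C(C1)c1ccc(cc1)Br)[CH3:7].[Br-:4]`. In the substrate O5 carries the negative charge and sits on the ring carbon C9, and in the bromomethane C7 carries Br4. Across the arrow, O5-C7 forms and C7-Br4 breaks, and Br4 stands alone as bromide.

The change drawn is an SN2 attack on an alkyl halide by an aryloxide.

So what is open? How high is the saddle point, and is that height one number or several once you change the kind of energy or the place you count from?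

For what comes next, the measure is gas-phase electronic energy, from the separated molecules, unless said otherwise. Behind both geometries and energies stands OrbMol v2, a neural network potential.

How high, then? This step has a 5.5 kcal/mol barrier above the isolated molecules, in electronic energy. The path started from one initial conformer.

Now go through the kinds of energy, beginning with the bare electronic energy you have just seen and moving on to free energy. The treatment of low modes after Grimme places each vibration's entropy between that of a harmonic oscillator and that of a free rotor, closer to the rotor the softer the vibration, while zero-point energy and enthalpy stay harmonic. What does that do here? On the scale of free energy (298 K and 1 atm, low modes treated after Grimme), the barrier from the separate molecules lies 12.9 kcal/mol above its value in electronic energy. Read in this kind of energy, the step carries an 18.4 kcal/mol barrier above the isolated molecules, in free energy.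

And where does the count begin? You can take the substrate and the bromomethane apart from each other, or bound to one another as a pair. Taken as that pair, they face a 15.9 kcal/mol barrier above the partners' complex, in electronic energy. How far apart do those two zeros lie? From the partners' complex the electronic barrier is 10.4 kcal/mol higher than from the isolated molecules. Beside these numbers stands a 17.4 kcal/mol barrier above the two partners' complex, in free energy. The potential aims to copy ωB97M-V/def2-TZVPD.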